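`C[CH:8]=[N+:1]=[N-:7].C/[N:2]=[CH:6]/CC(F)(F)F`

What happens in this step between the diazo compound and the imine, and how high is its barrier?

Two bonds have to be made, C8-C6 and N7-N2, and none of the drawn bonds has to be broken, as the reaction shows: `C[CH:8]=[N+:1]=[N-:7].C/[N:2]=[CH:6]/CC(F)(F)F>>C[C@@H:8]1[N:1]=[N:7][N:2](C)[C@H:6]1CC(F)(F)F`. The step drawn here, read from left to right, is a 1,3-dipolar cycloaddition of a diazo compound to an imine.

In the diazo compound, C8 carries a methyl group and one hydrogen and is double-bonded to N1, the central nitrogen, which bears the formal positive charge. The terminal N7 bears the formal negative charge. In the imine, C6 carries one hydrogen and a methylene that holds the trifluoromethyl group. C6 is double-bonded to N2, which carries a methyl group. C8-N1 drops to a single bond, and C6-N2 drops to a single bond. The product has a new five-membered ring of C8, N1, N7, N2 and C6, with no formal charges left. C8 and C6 are now stereocentres, each bearing one hydrogen and its original carbon substituent, and N2 bears its methyl group beside its new bond to N7.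

The two barriers told here count from the separated molecules; in this class two molecules meet at the saddle point; all at B3LYP-D3(BJ)/def2-SVP in the gas phase, the geometries and harmonic frequencies too. No vibration is ever at rest; what all of them keep at absolute zero is the zero-point energy, and its change enters the barrier. A correction of +1.7 kcal/mol leads from this step's barrier of 12.8 kcal/mol in electronic energy to 14.5 kcal/mol with zero-point energy. 67 steps counted for the class: a median correction of +1.7 kcal/mol, four in five between +1.3 kcal/mol and +2.1 kcal/mol; this step's correction lies inside that range. The rule to carry over: electronic barrier plus 1.7 kcal/mol gives the barrier with zero-point energy, within 0.4 kcal/mol for at least four in five counted steps. Here: 12.8 kcal/mol plus 1.7 kcal/mol makes 14.5 kcal/mol, against 14.5 kcal/mol computed: 0.0 kcal/mol apart, inside the margin.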